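Two bonds have to break in `COC(OC)[C@@H:7]1[O:3][C:1](=O)[C:8]1(C)C>>COC(OC)[CH:7]=[O:3].C[C:8](C)=[C:1]=O`: C8-C7 and O3-C1. C8-C1 rises to a double bond, and C7-O3 rises to a double bond. I read the left side atom by atom. The drawn ring has four members. C7 carries the carbon with the two methoxy groups, C8 carries two methyl groups, and C1 is the carbonyl carbon, joined to O3 in the ring. On the right, C7 and O3 end up in `COC(C=O)OC`, while C8 and C1 end up in `CC(C)=C=O`.

As drawn, from left to right, this step is a [2+2] cycloreversion of a beta-lactone to a ketene and a carbonyl compound.

So one saddle point stands between these structures. How high is it? What number does it carry in each kind of energy? And from which starting point do I count?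

I need a convention before I can answer: barriers are counted from the reactant at its lowest located minimum; unless something else is named they are given in electronic energy, in the gas phase, at ωB97M-V/def2-TZVP//B3LYP-D3(BJ)/def2-SVP. My reference number is the bare one. The calculation finds a barrier in electronic energy above the reactant at its lowest located minimum at ωB97M-V/def2-TZVP//B3LYP-D3(BJ)/def2-SVP in the gas phase that comes to 61.4 kcal/mol.

Now I bring in the zero-point motion of the vibrations. That step leaves me with a barrier in electronic energy with zero-point energy above the reactant at its lowest located minimum at ωB97M-V/def2-TZVP//B3LYP-D3(BJ)/def2-SVP in the gas phase that comes to 58.2 kcal/mol.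

Enthalpy is next on my list. Here I write down a barrier in enthalpy above the reactant at its lowest located minimum at ωB97M-V/def2-TZVP//B3LYP-D3(BJ)/def2-SVP in the gas phase that comes to 58.6 kcal/mol.

Then I move to free energy, with every vibration treated as harmonic. The saddle point now carries a barrier in free energy (harmonic, 1 atm) above the reactant at its lowest located minimum at ωB97M-V/def2-TZVP//B3LYP-D3(BJ)/def2-SVP in the gas phase that comes to 57.7 kcal/mol.

The soft vibrations can be handled differently. In the treatment after Grimme, each vibration's entropy lies between that of a harmonic oscillator and that of a free rotor, the softer the vibration the closer to the rotor, while zero-point energy and enthalpy stay harmonic. With that treatment I note a barrier in free energy (low modes after Grimme, 1 atm) above the reactant at its lowest located minimum at ωB97M-V/def2-TZVP//B3LYP-D3(BJ)/def2-SVP in the gas phase that comes to 57.8 kcal/mol.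

The standard state comes last, and I change it for both treatments of the vibrations. The harmonic case gives a barrier in free energy (harmonic, 1 M) above the reactant at its lowest located minimum at ωB97M-V/def2-TZVP//B3LYP-D3(BJ)/def2-SVP in the gas phase that comes to 57.7 kcal/mol. The Grimme case gives a barrier in free energy (low modes after Grimme, 1 M) above the reactant at its lowest located minimum at ωB97M-V/def2-TZVP//B3LYP-D3(BJ)/def2-SVP in the gas phase that comes to 57.8 kcal/mol.

Now the starting point. One molecule enters on the left, so no pair of partners has to be separated here. One further count remains. For it I record a barrier in electronic energy above the minimum at the reactant end of the path at ωB97M-V/def2-TZVP//B3LYP-D3(BJ)/def2-SVP in the gas phase that comes to 61.4 kcal/mol.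

Where does the step lead? I go to the far end of the path, where the two products stand. The geometry method on its own gives a reaction energy in electronic energy between the minima at the two ends of the path at B3LYP-D3(BJ)/def2-SVP in the gas phase that comes to 30.3 kcal/mol. My reference method gives a reaction energy in electronic energy between the minima at the two ends of the path at ωB97M-V/def2-TZVP//B3LYP-D3(BJ)/def2-SVP in the gas phase that comes to 33.8 kcal/mol.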